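How high is the barrier for moving a hydrogen from rhodium onto a bound alkene, and what shape does the complex take on its way across? The answer starts from the drawing of the step: `[RhH:5]<-1(<-[C-:6]#[O+])(<-[P](C2CCCCC2)(C2CCCCC2)C2CCCCC2)(<-[CH2:1]=[C:3]1(/N=[N+](\[O-])CC(C)C)C(=O)O)<-[C-:2]#[O+]>>[Rh:5]([C@:3](/N=[N+](/CC(C)C)[O-])(C(O)=O)[CH3:1])(<-[P](C1CCCCC1)(C1CCCCC1)C1CCCCC1)(<-[C-:6]#[O+])<-[C-:2]#[O+]` The origin of both energies and geometries is a neural network potential, OrbMol v2. At the start Rh5 carries tricyclohexylphosphine and two carbon monoxide ligands. The phosphorus atom carries its cyclohexyl rings, and the carbon monoxide ligands sit on Rh5 through C2 and C6. Beside these, Rh5 carries H5 and holds the alkene C1-C3 side-on. C1 is the terminal methylene carbon. C3 bears a carboxylic acid group and an azoxy group, whose oxygen-bearing nitrogen ends in an isobutyl chain. What happens here is a hydride shift from rhodium to the end carbon of a bound alkene. As drawn, C1-H5 forms, and Rh5-H5 and Rh5-C1 break. In the final drawing, C1 is a methyl group on C3, and C3 is attached to Rh5 by a normal bond, with the acid and azoxy groups still in place.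

The drawing leaves several matters open. Does the alkene already stand in line for the transfer? At the start the alkene lies across the line from Rh5 to H5, so its turn is part of the climb. How far has the hydrogen travelled when the complex reaches the transition state? Rh5-H5 is 1.56 Å in the first minimum and 1.61 Å at the saddle, and C1-H5 moves from 1.58 Å at the saddle point to 1.08 Å in the second minimum. What triangle do the moving atoms form with the metal? The angle Rh5-H5-C1 measures 90° at the saddle, and the angle C3-Rh5-H5 measures 77° in the transition state. What becomes of the bonds around C1? Rh5-C1 reads 2.26 Å in the transition state; at the saddle point C3-C1 stands at 1.44 Å; it is 1.41 Å in the first minimum and 1.54 Å in the second minimum. Do the carbon monoxide ligands take part in the motion? Rh5-C2 passes from 1.92 Å in the first minimum to 1.88 Å in the transition state, and Rh5-C6 passes from 1.94 Å in the first minimum to 2.00 Å in the transition structure and to 1.90 Å in the second minimum.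

The energies come next. OrbMol v2 approximates ωB97M-V/def2-TZVPD, and a small network trained at that level on similar steps corrected the electronic energies. One arrangement of the ligands was computed. Counting starts at the first minimum, with gas-phase electronic energy. The step requires a climb of 13.5 kcal/mol to the saddle point. A single initial conformer stands behind the barrier. The second minimum sits 10.0 kcal/mol below the first. Zero-point energy is left out of the electronic energies, while a hydrogen moves in this step.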